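In `CC[C@@H:4]1O[CH2:7][CH:2]=[CH:6]1>>CC[c:4]1o[cH:7][cH:2][cH:6]1.[H][H]` the bonds to be made and broken are three: H4-H7 forms, H4-C4 breaks and C7-H7 breaks. The step drawn here, read from left to right, is a loss of dihydrogen from a five-membered ring (a 1,4-elimination across the ring).

The reactant, `CC[C@H:4]1[CH:6]=[CH:2][CH2:7]O1`, is a dihydrofuran: a five-membered ring of four carbons and one oxygen, holding one carbon-carbon double bond. The ring oxygen is bonded to C4 and to C7, the two saturated ring carbons, and these are the two atoms that give up hydrogen. C4 is the one stereocentre as drawn; it carries the ethyl group and H4. No bond of the ethyl group changes. C7 is a methylene carbon, carrying H7 and a second hydrogen that stays on it through the step. C6 and C2 are the alkene carbons, each with a hydrogen of its own, and the double bond of the reactant lies between them. The two departing hydrogens therefore stand on different carbons, with the oxygen between those carbons on one path round the ring, and C6 and C2 on the other. Within the ring, C4-C6 rises to a double bond, C2-C7 rises to a double bond, and C6-C2 drops to a single bond. The ring oxygen keeps both its carbon neighbours. The products are `[H][H]`, the dihydrogen made of H4 and H7, and the furan `CC[c:4]1[cH:6][cH:2][cH:7]o1`, whose ring holds two carbon-carbon double bonds. In that furan C4 bears the ethyl group as its one substituent outside the ring, and C7, C2 and C6 each bear one hydrogen.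

Electronic energies in the gas phase, barriers from the reactant at its lowest located minimum; both levels on geometries from B3LYP-D3(BJ)/def2-SVP. Between B3LYP-D3(BJ)/def2-SVP and B3LYP-D3(BJ)/def2-TZVP this step's barrier moves by +1.3 kcal/mol: from 50.1 kcal/mol to 51.4 kcal/mol. The class's own record, 159 steps computed alike: a median move of +0.9 kcal/mol, eight of ten from +0.2 kcal/mol to +1.7 kcal/mol: this step lies inside that span. In eight of ten or more of these steps the class's median, added to the barrier at B3LYP-D3(BJ)/def2-SVP, gave the barrier at B3LYP-D3(BJ)/def2-TZVP to within 0.8 kcal/mol: on a next step of the class computed alike allow for that much. This step's own sum, 51.0 kcal/mol, misses its barrier at B3LYP-D3(BJ)/def2-TZVP by 0.4 kcal/mol: within the allowance; taken as it is, the barrier at B3LYP-D3(BJ)/def2-SVP misses that at B3LYP-D3(BJ)/def2-TZVP by 1.3 kcal/mol; this step is one of the 159 steps counted.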